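The hydrogen member is `[CH:7]1=[CH:3][CH2:4][S:2][CH:8]=[CH:6]1>>[CH:7](/[CH:3]=[CH2:4])=[CH:6]/[CH:8]=[S:2]`, and the tert-butoxy member is `CC(C)(C)O[C:7]1=[CH:3][CH2:4][S:2][CH:8]=[CH:6]1>>CC(C)(C)O/[C:7]([CH:3]=[CH2:4])=[CH:6]/[CH:8]=[S:2]`. The two reactions shown share their class: either one, taken from left to right as drawn, is a six-electron ring opening of a 2H-thiopyran, in which the bond from sulfur to the saturated ring carbon breaks, to an open-chain thiocarbonyl compound with a cis middle double bond. Common to both members is a six-membered ring with one sulfur atom on the left-hand side and an open chain on the right-hand side. Around the ring the atoms run S2, C4, C3, C7, C6 and C8, and C8 is bonded back to S2; C4 is the saturated ring carbon, with two hydrogens. The chain holds the same six atoms in the order S2, C8, C6, C7, C3, C4, with a thiocarbonyl at the S2 end and a methylene end at C4. The S2-C4 bond breaks, which opens the ring. S2-C8, C4-C3 and C7-C6 each rise to a double bond. C3-C7 and C6-C8 each drop to a single bond. The one group changed is the substituent on C7: the hydrogen member carries a hydrogen atom there, the tert-butoxy member a tert-butoxy group bound through its oxygen. On both sides this group stands on C7, itself an atom whose bonds change. C3 separates C7 from C4, and C6 and C8 separate C7 from S2.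

For both members the reaction energy is taken between the reactant and the product, each at its lowest located minimum, right-hand side less left-hand side; the reaction energies compared are electronic ones, for the gas phase; a difference of 1.0 kcal/mol or less is too close to call; above that, the lower reaction energy is the more negative or less positive one; reactants and products keep the structures optimised at B3LYP-D3(BJ)/def2-SVP, at whichever level their energy is computed. At B3LYP-D3(BJ)/def2-SVP the hydrogen member shows a reaction energy of 12.9 kcal/mol, the tert-butoxy member one of 9.0 kcal/mol; the two differ by 3.9 kcal/mol, with the tert-butoxy member the lower. For the reaction energy at B3LYP-D3(BJ)/def2-TZVP the calculation returns 12.5 kcal/mol for the hydrogen member and 8.6 kcal/mol for the tert-butoxy member: the tert-butoxy member is lower in reaction energy by 3.9 kcal/mol. The difference, the tert-butoxy member's reaction energy less the hydrogen member's, is what a formal exchange would cost or give: the tert-butoxy member's reaction forwards together with the hydrogen member's backwards. On going from B3LYP-D3(BJ)/def2-SVP to B3LYP-D3(BJ)/def2-TZVP the reaction energy of the hydrogen member shifts by -0.4 kcal/mol, the one of the tert-butoxy member by -0.4 kcal/mol: the difference stays at -3.9 kcal/mol, the same to the tenth. From 242 reactions of this class 263 pairs were formed and counted: this change of level shifts a reaction energy by 0.6 kcal/mol and the difference within a pair by 0.4 kcal/mol, median sizes; in eight pairs out of ten the difference changes by at most 0.7 kcal/mol; of 222 pairs with a lower member at B3LYP-D3(BJ)/def2-SVP, that member is still the lower at B3LYP-D3(BJ)/def2-TZVP in 216, the other one in none, and the call is too close in 6; this pair is part of that count. If the pair is a new one of this class, take the difference at B3LYP-D3(BJ)/def2-TZVP to be its value at B3LYP-D3(BJ)/def2-SVP: within 0.7 kcal/mol of that value eight times out of ten; of the 222 ranked pairs the ranking survives in 216; single reaction energies are shifted more, but less than twice as much: 0.6 kcal/mol against 0.4 kcal/mol in the median; what is measured is the change of level, not the error of either level. In this pair the difference is the same to the tenth at both settings, within the rule's 0.7 kcal/mol; the tert-butoxy member stays the lower member, at B3LYP-D3(BJ)/def2-SVP and at B3LYP-D3(BJ)/def2-TZVP.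

How often such an estimate holds was counted on some computed cases of the class; for further cases it may hold less often.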